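`Clc1ccc([C:2]2=[C:7](Cl)[C@H:9]3CC[C@@H:4]2[C:6]3=[O:1])cc1`

In the reactant a carbonyl carbon, C6, bridges the two bridgehead carbons C4 and C9, a chlorine sits on C7 and a para-chlorophenyl group sits on C2: `Clc1ccc([C:2]2=[C:7](Cl)[C@H:9]3CC[C@@H:4]2[C:6]3=[O:1])cc1>>[O+:1]#[C-:6].Clc1ccc([C:2]2=[CH:4]CC[CH:9]=[C:7]2Cl)cc1`. The step drawn here, read from left to right, is a cheletropic loss of carbon monoxide from a cyclic ketone to a diene. The reactant is a bicyclic ketone. Its six-membered carbocycle runs from C2 through C7 to C9, on through two methylene groups to C4 and back to C2, and C6 spans this ring between C4 and C9, so the skeleton also contains two five-membered rings. C2 and C7 share the one carbon-carbon double bond of the skeleton. C4 and C9 each bear one hydrogen, and each is a stereocentre as drawn. C6 bears no hydrogen: its neighbours are C4, C9 and O1. The two bonds to C6 have different surroundings: C9 stands next to the chlorine-bearing C7, and C4 stands next to the aryl-bearing C2. The two methylene groups and the chlorine on the aryl ring take no part in the bond changes. In the step, C9-C6 breaks and C4-C6 breaks, so C6 leaves the skeleton with O1 as carbon monoxide, a separate molecule drawn with a triple bond, a positive formal charge on O1 and a negative one on C6. C9-C7 rises to a double bond, C2-C4 rises to a double bond, and C7-C2 drops to a single bond. The new molecule is a six-membered ring with a diene: C7 keeps its chlorine, C2 keeps its aryl group, and C4 and C9 each keep their hydrogen as alkene carbons, no longer stereocentres. Electronic energies in the gas phase, barriers from the reactant at its lowest located minimum; both levels on geometries from B3LYP-D3(BJ)/def2-SVP. +2.2 kcal/mol: by so much this step's barrier moves from B3LYP-D3(BJ)/def2-SVP, 36.6 kcal/mol, to ωB97M-V/def2-TZVP, 38.8 kcal/mol. Its class, 378 steps computed alike, has a median of +2.5 kcal/mol for that change, with eight of ten from +1.2 kcal/mol to +3.4 kcal/mol: this step lies inside that span. For a next step of this class computed alike: add the class's median to the barrier at B3LYP-D3(BJ)/def2-SVP and allow for 1.3 kcal/mol: so near the sum came to the barrier at ωB97M-V/def2-TZVP in eight of ten or more of these steps. On this step itself 36.6 kcal/mol with the median added gives 39.1 kcal/mol, 0.3 kcal/mol from the 38.8 kcal/mol at ωB97M-V/def2-TZVP: within that allowance.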